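`C[C:13](C)([O:4][N:15]=[C:12]=N)[CH3:7]>>C[C:13](C)=[CH2:7].[H]/N=[C:12]1\[NH:15][O:4]1` and `C[C:6](N)=[CH2:16].N=[C:10]=[CH:1][CH3:3]>>[H]/N=[C:10](/[CH:1]=[CH2:3])[C:6](C)(N)[CH3:16]`: the first reaction and the second reaction. Do two barriers like these stay in the same order, and at the same distance from each other, when I walk from electronic energy to free energy?

I start with the structures. I take the first reaction. The reactant is `C[C:13](C)([O:4][N:15]=[C:12]=N)[CH3:7]`. One molecule, nothing else. C13 is a quaternary carbon. It carries three methyl groups and the oxygen O4. One of those methyl groups is C7, and H7 sits on it. O4 is bonded to N15. N15 is doubly bonded to C12, and C12 is doubly bonded to an end nitrogen that bears a hydrogen. Two cumulated double bonds, then, hanging on an oxygen.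

What has to change? I go bond by bond. C7-H7 breaks. N15-H7 forms. The hydrogen moves from carbon to nitrogen; I commit to that. C13-O4 breaks. That frees the carbon part from the rest. C13-C7 rises to a double bond. O4-C12 forms. N15-C12 drops to a single bond. I count: two bonds form, two break.

Now the products. `C[C:13](C)=[CH2:7]` is an alkene with two methyl groups on C13 and a methylene end at C7. `[H]/N=[C:12]1\[NH:15][O:4]1` is a ring of three atoms, C12, N15 and O4. N15 now bears the former H7. The end nitrogen is still doubly bonded to C12, outside the ring. What is new: a carbon-carbon double bond and a three-membered ring. One molecule has ended as two.

Now the second reaction. Two reactants here. `C[C:6](N)=[CH2:16]` is an alkene: C6 bears a methyl group and an amino group and is doubly bonded to the methylene C16. `N=[C:10]=[CH:1][CH3:3]` has cumulated double bonds again: an end nitrogen doubly bonded to C10, C10 doubly bonded to C1, and C1 bonded to the methyl carbon C3, which holds H3.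

Bond by bond again. C3-H3 breaks. C16-H3 forms. This hydrogen goes from carbon to carbon. C6-C10 forms; this is the bond that joins the two molecules. C1-C3 rises to a double bond. C10-C1 drops to a single bond. C6-C16 drops to a single bond. Two bonds form, one breaks.

The product is `[H]/N=[C:10](/[CH:1]=[CH2:3])[C:6](C)(N)[CH3:16]`. C10 keeps its double bond to nitrogen. It bears a vinyl group, C1 and C3, on one side and C6 on the other. C6 now carries two methyl groups, one of them C16 with the former H3, the amino group and C10. Two molecules have ended as one.

Where are the two alike? In each a hydrogen leaves a methyl carbon. In each a cumulated pair of double bonds takes part. In each the reacting atoms form a ring of six atoms at the transition state. Where do they part? The hydrogen lands on nitrogen in the first reaction, on carbon in the second reaction. The first reaction gives up a carbon-oxygen bond and closes a three-membered ring. The second reaction makes a carbon-carbon bond and closes no ring. On the head count, two molecules go into the second reaction, one into the first reaction; in both a hydrogen is among the atoms whose bonds form or break.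

Next come the barriers. The first reaction's barriers are counted from the minimum at the reactant end of the path, the second's from the separated molecules; all stand at ωB97M-V/def2-TZVP on geometries from B3LYP-D3(BJ)/def2-SVP in the gas phase. Zero-point and thermal terms come from the frequencies at B3LYP-D3(BJ)/def2-SVP, at 298.15 K. The barrier of the first reaction, kind by kind, in kcal/mol: 55.4 (electronic energy), 52.2 (with zero-point energy), 51.8 (enthalpy), 52.7 (free energy, harmonic, 1 atm), 52.5 (free energy, low modes after Grimme, 1 M). The second reaction's barrier in kcal/mol: electronic energy 42.1; with zero-point energy 41.1; enthalpy 40.1; free energy (harmonic, 1 atm) 54.1; free energy (low modes after Grimme, 1 M) 52.3.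

Five kinds of energy each. I go step by step. On the zero-point step, adding zero-point energy moves the first reaction's barrier by -3.2 kcal/mol and the second reaction's by -1.0 kcal/mol: the first reaction's step is the lower by 2.2 kcal/mol. Which step weighs heaviest in each reaction? In the calculation, the step that moves the barrier most is zero-point energy in the first reaction (-3.2 kcal/mol) and the entropy term in the second (+14.0 kcal/mol). Next I look at the way from enthalpy to free energy. There, from enthalpy to free energy (harmonic, 1 atm) the second reaction's barrier shifts by +14.0 kcal/mol and the first reaction's by +0.9 kcal/mol; 13.1 kcal/mol lies between the two steps, and the higher one is the second reaction's. The standard state still has to change. From 1 atm to 1 M: the second reaction's free-energy barrier, in which two molecules become one saddle point, falls by 1.9 kcal/mol at 298.15 K (RT ln 24.46); the first reaction's, in which one species goes in, stays as it is. Back to order and distance: in electronic energy the first reaction's barrier is the higher by 13.3 kcal/mol, in free energy (low modes after Grimme, 1 M) by 0.2 kcal/mol: the gap has shrunk by 13.1 kcal/mol. And other pairs of this kind? The step from enthalpy to free energy is the higher for the reaction from two molecules, as in 100 of 100 pairs of this kind. Where two molecules must meet, the saddle point has less freedom of motion than the separate molecules; the entropy lost, times the temperature, adds to the free-energy barrier.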